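`F[Si:6](F)(F)[CH2:4]/[CH:8]=[CH:9]/C1OCCO1>>F[Si:6](F)(F)[C@@H:9](C1OCCO1)[CH:8]=[CH2:4]`

`F[Si:6](F)(F)[CH2:4]/[CH:8]=[CH:9]/c1cccnc1>>F[Si:6](F)(F)[C@@H:9](c1cccnc1)[CH:8]=[CH2:4]`

Each of the two reactions drawn here, read from left to right, is a 1,3-silyl shift of an allylsilane.

The single change between the two structures is the group on C9. In the 1,3-dioxolan-2-yl member this group is a saturated five-membered ring of three carbon atoms and two oxygen atoms, attached through the ring carbon that stands between the two oxygens. In the 3-pyridyl member it is a six-membered pyridine ring of five carbon atoms and one nitrogen atom, attached through a ring carbon separated from the nitrogen by one further carbon. The rest of each reactant is the same: Si6 carries three fluorine atoms and is bonded to the methylene carbon C4, C4 is singly bonded to C8, and C8 is doubly bonded to C9. In both reactions Si6-C9 forms and Si6-C4 breaks, while C4-C8 rises to a double bond and C8-C9 drops to a single bond. The varied group is attached directly to a reacting atom, one that gains a bond to silicon. No bond of either ring forms or breaks. Each product has a methylene end on a new vinyl unit, and its C9 is a stereocentre bearing silicon, hydrogen, the varied group and C8.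

All barriers here are electronic energies in the gas phase; the geometries come from B3LYP-D3(BJ)/def2-SVP for both levels; which barrier is the lower is said only for gaps over 1.0 kcal/mol; the zero of both barriers is the reactant at its lowest located minimum. The barriers at M06-2X/def2-TZVP are 45.2 kcal/mol for the 1,3-dioxolan-2-yl member and 47.1 kcal/mol for the 3-pyridyl member; the gap is 1.9 kcal/mol, and the lower barrier is the 1,3-dioxolan-2-yl member's. At ωB97M-V/def2-TZVP the barrier is 45.8 kcal/mol for the 1,3-dioxolan-2-yl member and 48.0 kcal/mol for the 3-pyridyl member; the gap is 2.2 kcal/mol, and the lower barrier is the 1,3-dioxolan-2-yl member's. From M06-2X/def2-TZVP to ωB97M-V/def2-TZVP the 1,3-dioxolan-2-yl member's barrier moves by +0.6 kcal/mol and the 3-pyridyl member's by +0.9 kcal/mol; the gap between the two, counted as the 3-pyridyl member's barrier less the 1,3-dioxolan-2-yl member's, changes from +1.9 kcal/mol to +2.2 kcal/mol, by 0.3 kcal/mol. With 245 pairs of 186 reactions of this class counted, a single barrier moves by a median of 1.4 kcal/mol, the gap of a pair by a median of 0.2 kcal/mol, signs left aside; eight of ten gaps keep within 0.6 kcal/mol; the order that is called at M06-2X/def2-TZVP, in 153 pairs, stands at ωB97M-V/def2-TZVP in 140, is turned round in none and is too close to call in 13; the count holds this pair too. As for a further pair of this class, the gap at ωB97M-V/def2-TZVP is usually found within 0.6 kcal/mol of the gap at M06-2X/def2-TZVP; a single barrier is another matter: its median move, 1.4 kcal/mol, is at least twice the gap's, 0.2 kcal/mol; what is counted is how the change of level carries through a pair, not the error of either level. For this pair the gap's move is 0.3 kcal/mol: within the 0.6 kcal/mol of eight in ten; the pair's order holds: the 1,3-dioxolan-2-yl member has the lower barrier at M06-2X/def2-TZVP and at ωB97M-V/def2-TZVP.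

How often such an estimate holds was counted on some computed cases of the class; for further cases it may hold less often.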